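Read the structures first. In `[CH:8]#[N+:2][S-:9].COC(=O)O[CH:4]=[C:5](C)C>>COC(=O)O[C@H:4]1[S:9][N:2]=[CH:8][C:5]1(C)C` the small molecule `[CH:8]#[N+:2][S-:9]` adds to the alkene `COC(=O)O[CH:4]=[C:5](C)C`; the other member of the pair uses `C[C:5](C)=[CH:4]C=O` in its place. Both alkenes carry two methyl groups on C5. The difference sits on C4: a methoxycarbonyloxy group, joined through its oxygen, in one member, and a formyl group, joined through its carbon, in the other. C4 is itself a reacting atom. It gains a bond to S9, while C5 gains a bond to C8. The drawn product holds a five-membered ring. So the one change stands directly on an atom that forms a new bond.

The forecaster reasoned that this small molecule would interact most strongly with an alkene that had a low empty orbital. The formyl group should pull that orbital down and should put a large coefficient on C5. The forecaster thought the carbonyl could also accept some charge during bond formation. The oxygen of the methoxycarbonyloxy group was expected to act as a muted donor, and that pairing would rely on the weaker mode of the small molecule. The forecaster concluded that the formyl member would have the lower barrier, and it guessed a figure for the gap.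

The level is ωB97M-V/def2-TZVP//B3LYP-D3(BJ)/def2-SVP in the gas phase and the energies are given in electronic energy, unless something else is named; a barrier is counted from the separated molecules. The blind forecast that the formyl member would have the lower barrier holds: the barrier in electronic energy above the separated molecules at ωB97M-V/def2-TZVP//B3LYP-D3(BJ)/def2-SVP in the gas phase for the formyl member, 9.2 kcal/mol, is lower than that for the methoxycarbonyloxy member, 11.3 kcal/mol. In the calculation, the barrier in electronic energy above the separated molecules at ωB97M-V/def2-TZVP//B3LYP-D3(BJ)/def2-SVP in the gas phase of the methoxycarbonyloxy member lies 2.1 kcal/mol above that of the formyl member. The blind forecast of 3.0 kcal/mol for the gap by which the formyl member would lie below the other, both barriers taken in electronic energy above the separated molecules at ωB97M-V/def2-TZVP//B3LYP-D3(BJ)/def2-SVP in the gas phase, came out 0.9 kcal/mol too large, which counts as a hit. For the geometry step, the barrier in electronic energy above the separated molecules at B3LYP-D3(BJ)/def2-SVP in the gas phase for the formyl member, 4.2 kcal/mol, is lower than that for the methoxycarbonyloxy member, 6.2 kcal/mol.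

Now the two transition states, with the bonds taken one at a time. The bond orders are of Wiberg's kind, in the IAO basis and the charges are IAO charges, at B3LYP-D3(BJ)/def2-SVP. The changed group stands on C4. The bond to ask about is S9-C4, and then C8-C5 at the methyl-bearing end of the alkene. The two members are about the same in the C8-C5 distance, the S9-C4 distance and the charge on C8, all at the transition state. The transition state is early in both members.

The charges on the alkene carbons come next. On the carbon that bears the changed group, the charge on C4 at the transition state of the formyl member, -0.19 e, is more negative than that at the transition state of the methoxycarbonyloxy member, 0.05 e. At the other alkene carbon, the charge on C5 at the transition state of the methoxycarbonyloxy member, -0.02 e, is more negative than that at the transition state of the formyl member, 0.05 e. At the end of the path, with the ring closed, the reaction energy in electronic energy between the separate, relaxed molecules of the two sides at ωB97M-V/def2-TZVP//B3LYP-D3(BJ)/def2-SVP in the gas phase for the methoxycarbonyloxy member, -52.9 kcal/mol, is lower than that for the formyl member, -49.1 kcal/mol.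

Back at the transition state, sulfur is the atom bonding to C4. The charge on S9 at the transition state of the methoxycarbonyloxy member, -0.02 e, is more negative than that at the transition state of the formyl member, 0.07 e. Does the charge on S9 go along with the barrier in this pair?

In this pair the lower barrier in electronic energy above the separated molecules at ωB97M-V/def2-TZVP//B3LYP-D3(BJ)/def2-SVP in the gas phase goes with the more positive charge on S9 at the transition state.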